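`n1c(N2CCN(CC[CH2:6][N:5]([CH2:4]C3CC3)[C:2]([c:1]3ccccc3)=[O:3])CC2)cccc1` is compound P. Starting at its pyridine ring, the walk enters a piperazine ring through the nitrogen bonded to the pyridine carbon beside the ring nitrogen, leaves by the opposite piperazine nitrogen, and follows a chain of methylene groups to C6, which is bonded to N5. N5 also carries C4, the methylene carbon of a cyclopropylmethyl group, and C2, the carbonyl carbon that bears O3 and joins a phenyl ring at C1.

`c1cc(ccc1Oc1[c:8]([CH2:12][N:10]([CH2:9]C)[C:7](=[O:11])C)cc2c(c1)nc(-c1ncccc1)[nH]2)S(=O)(CC)=O` is compound Q. Starting at its ethylsulfonyl group, the walk crosses a benzene ring to an ether oxygen on the opposite ring carbon, enters the benzene part of a benzimidazole that bears a pyridine ring on its imidazole part, and reaches C8, beside the ether carbon. From C8 it passes through the methylene carbon C12 to N10, which also carries C9 of an ethyl group and C7, the acetyl carbonyl carbon bearing O11 and a methyl group.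

At the moving part, both drawings hold a carbonyl carbon bonded to a nitrogen whose other two bonds lead to methylene carbons. Each shows a turn about the carbon-nitrogen bond in a tertiary amide. They differ in what the carbonyl carbon bears, a phenyl ring in compound P and a methyl group in compound Q, and in the groups on the nitrogen. A neural network potential named OrbMol v2 yielded both energies and geometries.

In compound P, C6 opens the chain to the piperazine ring, and C4 leads to the cyclopropane ring. C6 and C4 of compound P trade places: C6 is on the side of O3 in the first minimum, C4 in the second minimum. At the transition state C2-N5 of compound P comes to 1.44 Å; it is 1.36 Å in the first minimum and 1.36 Å in the second minimum. A turn about C2-C1 of compound P comes with the motion, and the group joined through N5-C4 of compound P turns as well. The zero is the first minimum, in gas-phase electronic energy. The motion crosses a 12.5 kcal/mol barrier for compound P. Each barrier comes from one starting conformer only. The end of compound P lies at 0.8 kcal/mol against the start, which counts as level.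

In compound Q, C12 leads to the benzimidazole, and C9 ends in a methyl group. The side of O11 of compound Q is held by C12 in the first minimum and by C9 in the second minimum. C7-N10 of compound Q moves from 1.36 Å through 1.44 Å at the saddle point to 1.36 Å. The potential approximates ωB97M-V with def2-TZVPD. A turn about N10-C12 of compound Q comes with the motion, and the group joined through C12-C8 of compound Q turns as well. This passage carries a 17.9 kcal/mol barrier for compound Q. Each molecule has one computed saddle point here, and more may exist. The second minimum of compound Q sits 3.1 kcal/mol above the first.

Compound P passes over a barrier 5.4 kcal/mol lower than that of compound Q. Away from the axis, compound P carries its piperazine chain, and compound Q its benzimidazole aryl ether. These are different molecules, so a gap in barrier need not come from the axis alone.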